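Which groups sit on or next to the reacting atoms in `CCC[C@H:9]1[CH2:6][CH2:4][C:7]1=O>>CCC[CH:9]=[C:7]=O.[CH2:6]=[CH2:4]`? C7 carries the ketone oxygen, C9 carries a propyl chain and one hydrogen, and C6 and C4 are methylene groups.

As drawn, from left to right, this step is a [2+2] cycloreversion of a cyclobutanone to a ketene and an alkene.

What stands on the left? A single molecule, whose ring is made of four carbon atoms. Its one stereocentre is C9.

What stands on the right? Two separate molecules, neither with a ring and neither with a stereocentre: the ketene, made of the propyl chain, C9, C7 and the oxygen, and ethene, made of C6 and C4 alone.

Which bonds are gone? Two bonds of the ring: C9-C6 breaks, and C4-C7 breaks.

Which bonds are new? No link joins two atoms that were apart on the left. C9-C7 rises to a double bond, and C6-C4 rises to a double bond.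

Energies, geometries and harmonic frequencies alike come from B3LYP-D3(BJ)/def2-SVP, gas phase; throughout this class one molecule becomes two; the two reaction energies told here are taken between the separate, relaxed molecules of the two sides, as the product side's energy less the reactant side's. This step's reaction energy: 31.1 kcal/mol in electronic energy, 26.5 kcal/mol with zero-point energy; the correction is -4.6 kcal/mol. Splitting one molecule into two turns some vibrations into free motion; each vibration holds zero-point energy even at absolute zero, and the product side carries less of that energy. Across all classes, over 8,144 computed steps in which one molecule becomes two (none larger than 24 non-hydrogen atoms), the middle one of the corrections is -3.8 kcal/mol; four in five stay between -5.0 kcal/mol and -2.4 kcal/mol; for any such step of a class not counted here: take 3.8 kcal/mol off its electronic reaction energy; margin 1.4 kcal/mol. In this one class 53 steps are counted: median correction -4.6 kcal/mol, four fifths of them between -5.0 kcal/mol and -4.4 kcal/mol; the step told here stands inside that range. The reaction energy with zero-point energy of a further step of this class is estimated by its electronic reaction energy less 4.6 kcal/mol, the margin being 0.4 kcal/mol (how far that range reaches from its median); what the margin covers is the correction's spread, not the error of a reaction energy. On this step the coarser rule gives 27.3 kcal/mol against 26.5 kcal/mol computed: 0.8 kcal/mol apart, inside the coarser rule's margin of 1.4 kcal/mol. With the class's median, 31.1 kcal/mol less 4.6 kcal/mol, the estimate for this step, 26.5 kcal/mol, meets the computed value to the tenth; here the class's rule comes nearer.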